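The trifluoromethyl member: `FC(F)(F)[C:6]#[N+:4][O-:3].COC[C:9]#[CH:2]>>COC[c:9]1[o:3][n:4][c:6](C(F)(F)F)[cH:2]1`. The methyl member: `C[C:6]#[N+:4][O-:3].COC[C:9]#[CH:2]>>COC[c:9]1[o:3][n:4][c:6](C)[cH:2]1`.

The pair shown is made of two reactions of a single class: from left to right as drawn, a 1,3-dipolar cycloaddition of a nitrile oxide to an alkyne each time.

The single change between the two structures is the group on C6: a trifluoromethyl group in the trifluoromethyl member, a methyl group in the methyl member. On the left-hand side of each reaction stand two separate molecules. One is the nitrile oxide, in which C6 is triply bonded to N4, and N4, with a formal positive charge, is bonded to O3, with a formal negative charge. The other is the alkyne, in which C9, bearing the methoxymethyl group, is triply bonded to C2, a terminal carbon with one hydrogen. On the right-hand side of each reaction stands one molecule, built on a five-membered ring of C6, N4, O3, C9 and C2. Two bonds form in both members: C6-C2 and O3-C9. Gone are the triple bonds between C6 and N4 and between C2 and C9, each pair of atoms now being joined by a bond of the ring, and gone are the formal charges on N4 and O3. On each side of each reaction, the varied group is attached directly to C6, an atom whose bonds change.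

Lower means further towards the negative; at 1.0 kcal/mol or less apart, two reaction energies are too close to call; the reaction energies compared are electronic ones, from the single level B3LYP-D3(BJ)/def2-SVP; the four numbers rest on the structures optimised in the gas phase; either member's reaction energy is a difference between the separate, relaxed molecules of the two sides: right-hand side less left-hand side.

The trifluoromethyl member's reaction energy in the gas phase amounts to -88.8 kcal/mol, the methyl member's to -82.6 kcal/mol; the two differ by 6.2 kcal/mol, with the trifluoromethyl member the lower.

In a conductor-like polarizable continuum model of acetonitrile the reaction energy of the trifluoromethyl member is -88.3 kcal/mol and that of the methyl member -79.7 kcal/mol; the trifluoromethyl member's reaction energy is the lower of the two, by 8.6 kcal/mol.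

The methyl member's reaction energy less the trifluoromethyl member's equals the energy of an exchange on paper, in which the methyl member's reaction runs forwards and the trifluoromethyl member's backwards.

From the gas phase to the conductor-like model of acetonitrile, +0.5 kcal/mol is the shift of the trifluoromethyl member's reaction energy and +2.9 kcal/mol that of the methyl member's; that takes the difference from +6.2 kcal/mol to +8.6 kcal/mol: a change of 2.4 kcal/mol.

For 101 pairs from 82 reactions of the class, by size, reaction energies shift by 2.1 kcal/mol in the median and differences change by 0.4 kcal/mol; eight in ten differences change by no more than 0.9 kcal/mol; a lower member can be named in the gas phase in 61 pairs: in the conductor-like model of acetonitrile the same member is lower in 55, the other in none, and the call is too close in 6; this pair is part of that count.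

For one more pair from the class, the difference in the conductor-like model of acetonitrile can be put equal to the one in the gas phase, a rule that is off by 0.9 kcal/mol or less eight times out of ten; the lower member stays the lower in 55 of 61 pairs that can be ranked; for a single reaction energy the median shift is 2.1 kcal/mol, two times the difference's 0.4 kcal/mol or more; the counts compare one setting with the other and give no verdict on the continuum model.

This pair's own difference changes by 2.4 kcal/mol between the two settings, outside the rule's 0.9 kcal/mol; in the gas phase as in the conductor-like model of acetonitrile, the lower reaction energy belongs to the trifluoromethyl member.

How often such an estimate holds was counted on some computed cases of the class; for further cases it may hold less often.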